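The question is what barrier four levels of theory give for the step `Clc1ccc([CH:2]=[N+:3]=[N-:6])cc1.C[C:1]#[CH:9]>>C[C:1]1=[CH:9][C@H:2](c2ccc(Cl)cc2)[N:3]=[N:6]1` when each of them uses the geometries optimised at B3LYP-D3(BJ)/def2-SVP.

Two new bonds have to be made, C2-C9 and N6-C1. C2 is the carbon that bears the chlorophenyl group and one hydrogen, C9 is the alkyne carbon that bears a hydrogen, and C1 is the alkyne carbon that bears the methyl group. No bond is broken outright: C2-N3 drops to a single bond, and C9-C1 is drawn triple on the left and double on the right. In the product, C1, C9, C2, N3 and N6 are joined in a ring of five atoms. As drawn, from left to right, this step is a 1,3-dipolar cycloaddition of a diazo compound to an alkyne.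

The saddle point and the minima on both sides were optimised at B3LYP-D3(BJ)/def2-SVP. At that saddle point the reacting atoms form a ring of five atoms. Three further levels are single points on those geometries: PBE0-D3(BJ)/def2-SVP, M06-2X/def2-TZVP and ωB97M-V/def2-TZVP. What does going to each of them do to the barrier? How high is the barrier at each, and what is the reaction energy? What follows is electronic energy at B3LYP-D3(BJ)/def2-SVP in the gas phase, with each barrier counted from the separated molecules, wherever nothing else is named.

The level that keeps the basis set of the geometry's own level comes first. With B3LYP-D3(BJ)/def2-SVP as the reference, PBE0-D3(BJ)/def2-SVP//B3LYP-D3(BJ)/def2-SVP moves the barrier, counted from the separated molecules, by no more than 0.6 kcal/mol, in electronic energy in the gas phase: the two values count as about the same. Next come the two levels that share a different basis set. With B3LYP-D3(BJ)/def2-SVP as the reference, M06-2X/def2-TZVP//B3LYP-D3(BJ)/def2-SVP gives a barrier, counted from the separated molecules, that is 5.4 kcal/mol higher, in electronic energy in the gas phase. For the remaining level, with B3LYP-D3(BJ)/def2-SVP as the reference, ωB97M-V/def2-TZVP//B3LYP-D3(BJ)/def2-SVP gives a barrier, counted from the separated molecules, that is 3.4 kcal/mol higher, in electronic energy in the gas phase.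

Now the barriers themselves, in the same order. The calculation starts from a 14.1 kcal/mol barrier at B3LYP-D3(BJ)/def2-SVP in the gas phase, in electronic energy, above the separated molecules. The first single point gives a 13.5 kcal/mol barrier at PBE0-D3(BJ)/def2-SVP//B3LYP-D3(BJ)/def2-SVP in the gas phase, in electronic energy, above the separated molecules. Then comes a 19.5 kcal/mol barrier at M06-2X/def2-TZVP//B3LYP-D3(BJ)/def2-SVP in the gas phase, in electronic energy, above the separated molecules. The third single point yields a 17.5 kcal/mol barrier at ωB97M-V/def2-TZVP//B3LYP-D3(BJ)/def2-SVP in the gas phase, in electronic energy, above the separated molecules.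

The same structures also give the energy of the whole step, from the separated reactants to the product. The geometry's own level returns a -48.4 kcal/mol reaction energy at B3LYP-D3(BJ)/def2-SVP in the gas phase, in electronic energy, between the separate, relaxed molecules of the two sides. The first single point gives a -57.0 kcal/mol reaction energy at PBE0-D3(BJ)/def2-SVP//B3LYP-D3(BJ)/def2-SVP in the gas phase, in electronic energy, between the separate, relaxed molecules of the two sides. Then comes a -46.8 kcal/mol reaction energy at M06-2X/def2-TZVP//B3LYP-D3(BJ)/def2-SVP in the gas phase, in electronic energy, between the separate, relaxed molecules of the two sides. The third single point yields a -52.7 kcal/mol reaction energy at ωB97M-V/def2-TZVP//B3LYP-D3(BJ)/def2-SVP in the gas phase, in electronic energy, between the separate, relaxed molecules of the two sides.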